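`[CH:2]#[N+:9][CH2-:8].N#CC[CH:3]=[CH2:7]>>N#CC[C@H:3]1[CH:2]=[N:9][CH2:8][CH2:7]1`

`[CH:2]#[N+:9][CH2-:8].COC(=O)[CH:3]=[CH2:7]>>COC(=O)[C@@H:3]1[CH:2]=[N:9][CH2:8][CH2:7]1`

The two reactions shown share their class: either one, taken from left to right as drawn, is a 1,3-dipolar cycloaddition of a nitrile ylide to an alkene.

The single change between the two reactions is the group on C3: a cyanomethyl group in the cyanomethyl member, a methoxycarbonyl group in the methoxycarbonyl member. The left-hand side of each reaction holds two molecules. One is the same nitrile ylide, with N9 between its terminal carbons C2 and C8, a formal positive charge on N9 and a formal negative charge on C8. The other is an alkene with a double bond between C3 and its terminal methylene carbon C7. The right-hand side of each holds one molecule, a five-membered ring of C2, N9, C8, C7 and C3. Two new bonds are present there, C2-C3 and C8-C7. C3-C7 drops to a single bond, the carbon-nitrogen triple bond of the ylide is now a double bond, and the formal charges are gone. On both sides, the changed group stands directly on C3, an atom whose bonds change.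

Reaction energies are ranked with their signs, the more negative being the lower, and not ranked at 1.0 kcal/mol or less apart; either member's reaction energy is a difference between the separate, relaxed molecules of the two sides: right-hand side less left-hand side; the four numbers rest on the structures optimised in the gas phase; the level B3LYP-D3(BJ)/def2-SVP and electronic energy are common to the four reaction energies.

In the gas phase the cyanomethyl member shows a reaction energy of -70.5 kcal/mol, the methoxycarbonyl member one of -69.6 kcal/mol: a difference of 0.9 kcal/mol, too close to call.

In a conductor-like polarizable continuum model of acetonitrile the reaction energy of the cyanomethyl member is -70.5 kcal/mol and that of the methoxycarbonyl member -68.8 kcal/mol, so that the cyanomethyl member lies 1.7 kcal/mol lower.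

The difference, the methoxycarbonyl member's reaction energy less the cyanomethyl member's, is itself a reaction energy: that of a formal exchange, the methoxycarbonyl member's reaction run forwards and the cyanomethyl member's run backwards.

The shifts from the gas phase to the conductor-like model of acetonitrile are 0.0 kcal/mol (the cyanomethyl member) and +0.8 kcal/mol (the methoxycarbonyl member); with its sign, the difference is +0.9 kcal/mol before and +1.7 kcal/mol after the change, 0.8 kcal/mol apart.

For this class the count runs over 328 pairs, which draw on 315 reactions: 0.4 kcal/mol is the median size of a difference's change, 0.5 kcal/mol that of a reaction energy's shift; in eight pairs out of ten the change is 0.7 kcal/mol or less; of 225 pairs with a lower member in the gas phase, that member is still the lower in the conductor-like model of acetonitrile in 216, the other one in none, and the call is too close in 9; this pair is one of the pairs counted for the class.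

If a further pair from the class is to be judged, the difference in the conductor-like model of acetonitrile can be put equal to the one in the gas phase, a rule that is off by 0.7 kcal/mol or less eight times out of ten; of the 225 ranked pairs the ranking survives in 216; a difference changes by 0.4 kcal/mol in the median, a reaction energy on its own shifts by 0.5 kcal/mol: more, though not twice as much; the 0.7 kcal/mol reflects how the differences scatter, not how accurate the continuum model is.

In this pair the difference changes by 0.8 kcal/mol, outside the rule's 0.7 kcal/mol; the call is too close in the gas phase; in the conductor-like model of acetonitrile the lower reaction energy belongs to the cyanomethyl member.

How often such an estimate holds was counted on some computed cases of the class; for further cases it may hold less often.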